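Two bonds have to be made in `Br/[CH:6]=[CH:5]/[CH:2]=[CH2:9].C[C:7](C(=O)C(F)(F)F)=[CH2:1]>>C[C@:7]1(C(=O)C(F)(F)F)[C@H:6](Br)[CH:5]=[CH:2][CH2:9][CH2:1]1`: C9-C1 and C6-C7. C9 is the methylene end of the four-carbon chain of `[CH2:9]=[CH:2]/[CH:5]=[CH:6]/Br`, and C6, at the other end of that chain, carries the bromine. C1 is the methylene end of the double bond of `[CH2:1]=[C:7](C)C(=O)C(F)(F)F`, and C7, at the other end of that double bond, carries the methyl group and the trifluoroacetyl group. Other drawn bonds change with them. C1-C7 drops to a single bond. C9-C2 and C5-C6 each drop to a single bond, and C2-C5 rises to a double bond. In `C[C@@:7]1(C(=O)C(F)(F)F)[CH2:1][CH2:9][CH:2]=[CH:5][C@H:6]1Br`, C7, C6, C5, C2, C9 and C1 stand in a six-membered ring, with the bromine still on C6. The step drawn here, read from left to right, is a Diels-Alder reaction.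

At which level were the structures found? The saddle point and the minima on both sides were optimised at B3LYP-D3(BJ)/def2-SVP, and every other level here is a single point on those geometries. In the calculation the transition state is exo, with the carbonyl of the trifluoroacetyl group s-cis to the C1-C7 double bond, and its reacting atoms form a ring of six atoms.

What does a change of level do to the barrier of this one saddle point? Here the level is B3LYP-D3(BJ)/def2-SVP in the gas phase, energies are told in electronic energy and a barrier is measured from the separated molecules, save where something else is named. Two of the other levels differ from the geometry's own in basis set alone. From B3LYP-D3(BJ)/def2-SVP to B3LYP-D3(BJ)/6-31G(d)//B3LYP-D3(BJ)/def2-SVP the barrier, counted from the separated molecules, moves by 0.3 kcal/mol: the two values count as about the same; both barriers are in electronic energy in the gas phase. Next in line, from B3LYP-D3(BJ)/def2-SVP to B3LYP-D3(BJ)/def2-TZVP//B3LYP-D3(BJ)/def2-SVP the barrier, counted from the separated molecules, rises by 4.7 kcal/mol; both barriers are in electronic energy in the gas phase. Three further levels differ from the geometry's own in functional as well. For the earliest of these three, from B3LYP-D3(BJ)/def2-SVP to M06-2X/def2-TZVP//B3LYP-D3(BJ)/def2-SVP the barrier, counted from the separated molecules, rises by 8.0 kcal/mol; both barriers are in electronic energy in the gas phase. Then, from B3LYP-D3(BJ)/def2-SVP to ωB97M-V/def2-TZVP//B3LYP-D3(BJ)/def2-SVP the barrier, counted from the separated molecules, rises by 8.9 kcal/mol; both barriers are in electronic energy in the gas phase. Finally, from B3LYP-D3(BJ)/def2-SVP to ωB97X-D/def2-TZVP//B3LYP-D3(BJ)/def2-SVP the barrier, counted from the separated molecules, rises by 8.8 kcal/mol; both barriers are in electronic energy in the gas phase.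

How high, then, is the barrier at each level? In the calculation, on the geometries optimised at B3LYP-D3(BJ)/def2-SVP, the saddle point's and those of the minima on both sides, the barrier in electronic energy above the separated molecules in the gas phase comes to 9.0 kcal/mol at B3LYP-D3(BJ)/def2-SVP, 8.7 kcal/mol at B3LYP-D3(BJ)/6-31G(d), 13.7 kcal/mol at B3LYP-D3(BJ)/def2-TZVP, 17.0 kcal/mol at M06-2X/def2-TZVP, 17.9 kcal/mol at ωB97M-V/def2-TZVP and 17.8 kcal/mol at ωB97X-D/def2-TZVP.

What is the reaction energy of the step at these same levels? The step comes out with a reaction energy of -43.6 kcal/mol at B3LYP-D3(BJ)/def2-SVP in the gas phase, in electronic energy, between the separate, relaxed molecules of the two sides. Next stands a reaction energy of -43.6 kcal/mol at B3LYP-D3(BJ)/6-31G(d)//B3LYP-D3(BJ)/def2-SVP in the gas phase, in electronic energy, between the separate, relaxed molecules of the two sides. Then comes a reaction energy of -34.4 kcal/mol at B3LYP-D3(BJ)/def2-TZVP//B3LYP-D3(BJ)/def2-SVP in the gas phase, in electronic energy, between the separate, relaxed molecules of the two sides. Beside it stands a reaction energy of -40.6 kcal/mol at M06-2X/def2-TZVP//B3LYP-D3(BJ)/def2-SVP in the gas phase, in electronic energy, between the separate, relaxed molecules of the two sides. The next entry is a reaction energy of -43.7 kcal/mol at ωB97M-V/def2-TZVP//B3LYP-D3(BJ)/def2-SVP in the gas phase, in electronic energy, between the separate, relaxed molecules of the two sides. Finally comes a reaction energy of -41.3 kcal/mol at ωB97X-D/def2-TZVP//B3LYP-D3(BJ)/def2-SVP in the gas phase, in electronic energy, between the separate, relaxed molecules of the two sides.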